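In `CCC(=O)C[S:4][O:6][CH2:3][C:9]#[CH:5]>>CCC(=O)C[S@:4]([CH:5]=[C:9]=[CH2:3])=[O:6]`, C5-S4 forms. In the same step, C3-O6 breaks. As drawn, from left to right, this step is a [2,3]-sigmatropic rearrangement of a propargylic sulfenate to an allenyl sulfoxide. The reactant is an open-chain molecule in which S4 has two neighbours: O6 and a methylene group. That methylene group is joined to the carbonyl carbon of a ketone, and an ethyl group is the ketone's other substituent. O6 is singly bonded to S4 and to C3, a carbon with two hydrogens. C3 is attached to C9, and C9 is triply bonded to C5, the alkyne end, which carries one hydrogen. In the product, S4 has three neighbours: O6, the methylene group and C5. O6 has C3 as a partner no longer and is a terminal oxygen on sulfur. C5, C9 and C3 make up an allene, with C9 between the other two, one hydrogen on C5 and two on C3. O6-S4 rises to a double bond, C9-C3 rises to a double bond, and C5-C9 drops to a double bond. S4 is drawn with a defined configuration in the product. At the transition state the reacting atoms form a ring of five atoms. Each reaction energy is taken between the reactant and the product, each at its lowest located minimum; all energies are electronic energies in the gas phase; the geometries come from B3LYP-D3(BJ)/def2-SVP and stay the same at both levels. From B3LYP-D3(BJ)/def2-SVP to B3LYP-D3(BJ)/def2-TZVP this step's reaction energy goes from 3.0 kcal/mol to -9.0 kcal/mol; the shift is -12.0 kcal/mol; the reaction energy's sign turns between the two levels. Among the 89 steps counted for this class, shifts run from -12.8 kcal/mol to -11.3 kcal/mol in eight cases of ten, with a median of -11.8 kcal/mol; this step is among those counted and lies inside that span. For a further step of this class, take 11.8 kcal/mol off its reaction energy at B3LYP-D3(BJ)/def2-SVP to estimate the one at B3LYP-D3(BJ)/def2-TZVP, usually to within 1.0 kcal/mol (how far that span reaches from its median); the margin is on the shift between the two levels alone, not on how accurate either level is. On this step: 3.0 kcal/mol less 11.8 kcal/mol gives -8.8 kcal/mol; the value computed at B3LYP-D3(BJ)/def2-TZVP is -9.0 kcal/mol; the difference, 0.2 kcal/mol, is inside the margin.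

How often such an estimate holds was counted on some computed cases of the class; for further cases it may hold less often.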